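`[H]/N=[C:6]1\[C:7](=N/[H])[CH:9](C)[CH2:2]1`

Among C2, C6, C7 and C9, which bonds have to break and which have to take on double-bond character in `[H]/N=[C:6]1\[C:7](=N/[H])[CH:9](C)[CH2:2]1>>C[CH:9]=[CH2:2].N=[C:6]=[C:7]=N`? This step is classed by the bonds that change in it: two carbon-carbon bonds break and two carbon-carbon single bonds become double bonds; the other members are steps that start from one molecule, taken from two public data sets and computed anew, that share this pattern. The sorting looks at the changing bonds and at which of them share an atom, at nothing beyond in the molecule; the members hold up to 10 non-hydrogen atoms.

What is the starting molecule? It is a carbon ring of four atoms, with C6, C7, C9 and C2 in that order around it. C6 and C7 are neighbours in the ring. Each of them carries an imine group outside the ring: a nitrogen joined by a double bond and bearing one hydrogen. C9 bears a methyl group and one hydrogen. C2 is a methylene carbon, bonded to C9 and to C6.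

Which ring bonds go, and which stay? C9-C7 breaks, and C2-C6 breaks; these two lie on opposite sides of the ring. C9-C2 rises to a double bond, and C6-C7 rises to a double bond.

What shape do the reacting atoms take at the saddle point? There they form a ring of four atoms.

What comes apart? Two molecules leave the step. One is propene, `[CH2:2]=[CH:9]C`, where C2 is now a methylene end. The other is the open chain `N=[C:6]=[C:7]=N`, where C6 and C7 each bear two double bonds, one to nitrogen and one to each other.

One level throughout, B3LYP-D3(BJ)/def2-SVP, gas phase, geometries and harmonic frequencies included; in this class one molecule passes through the saddle point; each barrier is taken from the minimum at the reactant end of the path. To the electronic barrier is added the change in zero-point energy, the energy that a molecule's vibrations keep even at absolute zero. The electronic barrier of this step, 69.3 kcal/mol, becomes 64.9 kcal/mol with zero-point energy: the correction amounts to -4.4 kcal/mol. In the 63 steps counted for this class the median correction is -3.1 kcal/mol, four in five from -4.4 kcal/mol to -2.0 kcal/mol; this step's correction lies at the lower end of that range. On a further step of the class take 3.1 kcal/mol off the electronic barrier and keep a margin of 1.3 kcal/mol: that held in at least four of five counted steps. 69.3 kcal/mol less 3.1 kcal/mol leaves 66.2 kcal/mol; computed: 64.9 kcal/mol; the gap, 1.3 kcal/mol, lies inside the margin.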